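`[BH3-:3][NH3+:4].C/[N:8]=[CH:1]/c1ccco1`

A methyl group sits on N8 and a furan ring on C1 of the imine `C/[N:8]=[CH:1]/c1ccco1`, and C1 also carries one hydrogen of its own. Its partner, the amine borane `[BH3-:3][NH3+:4]`, carries hydrogens alone on its boron and nitrogen atoms: three on B3, among them H3, and three on N4, among them H4. As drawn, B3 bears a formal negative charge and N4 a formal positive charge. The whole change as drawn is `[BH3-:3][NH3+:4].C/[N:8]=[CH:1]/c1ccco1>>[BH2:3][NH2:4].C[NH:8][CH2:1]c1ccco1`. As drawn, from left to right, this step is a transfer of two hydrogens from an amine borane to an imine.

The furan ring has five atoms, four carbons and one oxygen. The ring carbon that bears the imine carbon is a direct neighbour of the ring oxygen. None of the ring's bonds stands among those that change, and the methyl group keeps its place on N8.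

The change itself can be read from the labels. H4 starts on the nitrogen of the amine borane and ends on the nitrogen of the imine: H4-N4 breaks and H4-N8 forms. H3 starts on boron and ends on the imine carbon: B3-H3 breaks and H3-C1 forms. Two bonds thus form and two break, and the two hydrogens arrive at the two ends of the imine double bond, one on each atom. C1-N8 drops to a single bond in the same step.

The two products can now be read atom by atom. In the amine `C[NH:8][CH2:1]c1ccco1`, N8 carries the methyl group, C1 and the former H4. C1 carries the furan ring, N8, the former H3 and the hydrogen it had from the start, so the former imine carbon is now a methylene group joined to the ring. In `[BH2:3][NH2:4]`, B3 and N4 are each left with two hydrogens, the ones that took no part in the change, and the structure is drawn with no formal charges on either atom. The four hydrogens that stay on B3 and N4 and the one that stays on C1 are spectators of the bonds listed here.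

Energies are electronic, at B3LYP-D3(BJ)/def2-SVP in the gas phase, counted from the complex of the two partners; how far a bond has come means the share made of its change in Wiberg bond order between the path's two ends. The step has a barrier of 19.8 kcal/mol and a reaction energy of -16.8 kcal/mol. The saddle point in numbers: H4-N8 1.24 Å (bond order 0.49), H3-C1 1.69 Å (bond order 0.23), H4-N4 1.34 Å (bond order 0.41) and B3-H3 1.32 Å (bond order 0.67). On the mean the four forming and breaking bonds have come 38% of their way at the saddle point; the 36 steps of its class computed alike show a median of 38%, eight of ten between 36% and 41%: this step lies inside that span. Cut in two at their median reaction energy, -19.1 kcal/mol, these steps part so: the more downhill half has its saddle points at a median of 38%, the other half at 38%: in this class the two halves do not part clearly; this step is of the less downhill half. Over 87 classes computed alike the classes' saddle points lie at a median of 27% in the most downhill third of the classes, by their median reaction energies (-107.9 kcal/mol to -31.5 kcal/mol), of 39% in the middle third and of 51% in the third at the uphill end (-9.5 kcal/mol to +39.7 kcal/mol); this step's class, at -19.1 kcal/mol, stands in the middle third; for related steps textbooks know this direction, the more downhill the earlier the saddle point, as the Hammond postulate.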